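The methyl member: `Clc1ccc([C:9]#[N+:8][S-:4])cc1.C[C:2]#[CH:6]>>C[c:2]1[s:4][n:8][c:9](-c2ccc(Cl)cc2)[cH:6]1`. The 2-furyl member: `Clc1ccc([C:9]#[N+:8][S-:4])cc1.c1coc([C:2]#[CH:6])c1>>Clc1ccc(-[c:9]2[n:8][s:4][c:2](-c3ccco3)[cH:6]2)cc1`. The two reactions drawn here belong to one class: read from left to right, each is a 1,3-dipolar cycloaddition of a nitrile sulfide to an alkyne.

Same in both members: the nitrile sulfide. A para-chlorophenyl ring is bonded to C9, C9 is triple-bonded to N8, and N8 is bonded to S4, with the formal plus charge on N8 and the formal minus charge on S4. Also the same: the other partner is a terminal alkyne, with C2 and C6 as its triple-bonded carbons and a hydrogen on C6.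

Two bonds form, the same two in both members: C9-C6 and S4-C2. Nothing breaks outright as drawn. C9-N8 is a triple bond in the nitrile sulfide and a ring bond in the product, and C6-C2 is drawn the same way, triple in the alkyne and a ring bond in the product. The two formal charges are gone from the product.

One group differs, the one on C2. In the methyl member it is a methyl group, which makes the alkyne propyne. In the 2-furyl member it is a furan ring, joined through the carbon next to its oxygen. Either way the group sits directly on a reacting atom: C2 is one end of the new S4-C2 bond.

Each product is an isothiazole, a five-membered ring with sulfur and nitrogen bonded to each other. Its ring atoms are S4, N8, C9, C6 and C2. The para-chlorophenyl ring stays on C9, C6 keeps its hydrogen, and C2 keeps the group that differs.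

Either member's barrier starts from the separated molecules; both kinds of energy are computed on one set of geometries, optimised at B3LYP-D3(BJ)/def2-SVP, with the harmonic frequencies from there; the barriers are given at B3LYP-D3(BJ)/def2-SVP, in the gas phase, all of them; at 1.0 kcal/mol or less a gap counts as too close to call; the free energies are for 298.15 K, each molecule taken as an ideal gas at 1 atm; the free energy, unlike the electronic energy, counts that two separate molecules give up free motion to reach one saddle point. In electronic energy the barrier is 7.8 kcal/mol for the methyl member and 6.1 kcal/mol for the 2-furyl member; the 2-furyl member's is the lower by 1.7 kcal/mol. The methyl member's barrier stands at 19.1 kcal/mol and the 2-furyl member's at 17.7 kcal/mol in free energy: the 2-furyl member has the lower barrier, by 1.4 kcal/mol. Going from electronic energy to free energy, the barrier of the methyl member moves by +11.3 kcal/mol, that of the 2-furyl member by +11.6 kcal/mol; the 2-furyl member's barrier less the methyl member's makes a gap of -1.7 kcal/mol before the change and of -1.4 kcal/mol after, a move of 0.3 kcal/mol. Taking the counted pairs of the class together, 343 pairs of 273 reactions, by size, the median move is 11.8 kcal/mol for a barrier and 0.4 kcal/mol for a gap, and eight gaps of ten move by 1.0 kcal/mol or less; counted over the 116 pairs whose gap is called in electronic energy: the same order in free energy in 84, the other order in none, too close to call in 32; this pair is among those counted. With a further pair of the class in view, what the gap is in electronic energy serves as the estimate in free energy, and eight of ten stay within 1.0 kcal/mol of that; against a gap's 0.4 kcal/mol, a barrier's own median move is 11.8 kcal/mol: twice as much or more; these numbers are on the change of the kind of energy alone, not on how true the harmonic treatment is. This pair's gap moves by 0.3 kcal/mol, within the allowance of 1.0 kcal/mol; the pair's order holds: the 2-furyl member has the lower barrier in electronic energy and in free energy.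

How often such an estimate holds was counted on some computed cases of the class; for further cases it may hold less often.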